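`C[C:9](/N=C\[CH:6]([C:2]#N)[NH2:1])=[O:5]`

Two groups share C6 in this molecule, a cyano group through C2 and an amino group through N1, and the carbonyl carbon C9 carries a methyl group: `C[C:9](/N=C\[CH:6]([C:2]#N)[NH2:1])=[O:5]>>[H]/[N:1]=[CH:6]/C=N\[C:9](C)([OH:5])[C:2]#N`. The steps classed with this one are steps that start from one molecule, taken from a public data set and computed anew; they share one pattern of bonds with it: a carbon-carbon bond forms, a hydrogen-oxygen bond forms, a carbon-carbon bond breaks, a hydrogen-nitrogen bond breaks, a carbon-nitrogen single bond becomes a double bond and a carbon-oxygen double bond becomes a single bond. For the class it counts which bonds change and which of them share an atom, nothing else in the molecule; no member has more than 10 non-hydrogen atoms.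

The starting molecule is one open chain. At one end stands an acetyl group, with C9 double-bonded to O5 and singly bonded to the nitrogen of an imine. The carbon of that imine bears one hydrogen and is joined to C6. C6 is a saturated carbon: it holds one hydrogen, the cyano group and the amino group, and H1 is one of the two hydrogens on N1. The cyano group changes carbon: C6-C2 breaks and C9-C2 forms. H1 changes atom: N1-H1 breaks and O5-H1 forms. C6-N1 rises to a double bond, and C9-O5 drops to a single bond. At the saddle point the reacting atoms C9, C2, C6, N1, H1 and O5 form a ring of six atoms. The product has a new hydroxyl group on C9, which now bears the methyl group, O5, the cyano group and the imine nitrogen. C6 and N1 make up a new imine end, with one hydrogen on each.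

B3LYP-D3(BJ)/def2-SVP for energies, geometries and harmonic frequencies alike, an ideal gas at 298.15 K and 1 atm; in this class one molecule passes through the saddle point, and barriers count from the minimum at the reactant end of the path. To reach a free energy of activation the electronic barrier is corrected for zero-point energy, for thermal enthalpy and, through minus the temperature times its change, for entropy. -1.3 kcal/mol: that is the correction of this step, whose barrier is 52.7 kcal/mol in electronic energy and 51.4 kcal/mol in free energy. In the 53 steps counted for this class the median correction is -2.5 kcal/mol, four in five from -3.8 kcal/mol to -1.2 kcal/mol; this step's correction lies inside that range. With only the electronic barrier of a further step in hand: take off 2.5 kcal/mol, keep 1.3 kcal/mol as margin; at least four of five counted steps lay inside. For this step the median correction gives 50.2 kcal/mol, the computed barrier 51.4 kcal/mol: a gap of 1.2 kcal/mol, inside the margin.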